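Look at the reaction as drawn, `c1ccc([C@H:7]2[CH:4]=[C:2](c3ccco3)[CH2:8][N:6]=[N:1]2)cc1>>c1ccc(/[CH:7]=[CH:4]\[C:2](c2ccco2)=[CH2:8])cc1.[N:6]#[N:1]`, and start with the reacting atoms: what sits on them? C7, bonded to N1, carries a phenyl group and one hydrogen, and it is drawn as a stereocentre. C8, bonded to N6, is a methylene carbon with two hydrogens. Next to C8 stands C2, which bears a furyl group, joined through the ring carbon beside the furan oxygen. The step drawn here, read from left to right, is a retro-Diels-Alder loss of dinitrogen from a 3,6-dihydropyridazine to a diene.

What do you have on the left? One molecule, `[CH:4]1=[C:2](c2ccco2)[CH2:8][N:6]=[N:1][C@H:7]1c1ccccc1`, with a six-membered ring made of C7, C4, C2, C8, N6 and N1, and with two double bonds in that ring, C2-C4 and N1-N6. What stands on the right? Two molecules: the open-chain diene `C=C(/C=C\c1ccccc1)c1ccco1` and dinitrogen, `N#N`.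

Which bonds are gone? C8-N6 breaks and C7-N1 breaks, and the ring opens with them. Which are new? No two atoms that are unbonded on the left are bonded on the right; the new bonds on the product side are multiple bonds between old partners. C4-C7 rises to a double bond, and C2-C8 rises to a double bond. N1-N6 rises to a triple bond, and C2-C4 drops to a single bond.

What becomes of C7? It is a stereocentre no longer: it is an alkene carbon bearing the phenyl group, and the C4-C7 double bond is drawn Z, with the phenyl group and C2 on the same side. C8 ends as a terminal methylene carbon of the diene.

The class is one in which one molecule becomes two; everything here is at B3LYP-D3(BJ)/def2-SVP in the gas phase, the geometries and harmonic frequencies too; for both reaction energies the reactant side's energy is taken off the product side's: a difference between the separate, relaxed molecules of the two sides; each species counts as an ideal gas at 1 atm, 298.15 K. In electronic energy the reaction energy is -30.8 kcal/mol, in free energy -44.9 kcal/mol: this step's correction comes to -14.1 kcal/mol. One molecule ends as two, so vibration has turned into free motion: the entropy term alone comes to -12.0 kcal/mol; beside the entropy term stands -2.1 kcal/mol of zero-point energy and thermal enthalpy. Leaving the class aside and counting all 8,144 computed steps in which one molecule becomes two, none larger than 24 non-hydrogen atoms, the corrections centre on a median of -15.1 kcal/mol, with four in five between -17.1 kcal/mol and -13.3 kcal/mol; so a step of no known class is estimated by its electronic reaction energy less 15.1 kcal/mol, with 2.0 kcal/mol as the margin. The margin is too narrow for some kinds of splitting, though, which take off about 18 kcal/mol. Among 345 counted steps of this class the median correction is -14.8 kcal/mol; -15.4 kcal/mol to -14.1 kcal/mol holds four in five; this step lies at the upper end of that range. With the class known, take 14.8 kcal/mol off a further step's electronic reaction energy to get the one in free energy, with a margin of 0.7 kcal/mol (how far that range reaches from its median); neither margin says how accurate a reaction energy is at this level: each measures the spread of the correction. The coarser rule, worked on this step, gives -45.9 kcal/mol where the calculation has -44.9 kcal/mol: 1.0 kcal/mol apart, inside the coarser rule's margin of 2.0 kcal/mol. The class's rule, worked likewise: -30.8 kcal/mol less 14.8 kcal/mol gives -45.6 kcal/mol, 0.7 kcal/mol from the computed -44.9 kcal/mol, inside the class's margin of 0.7 kcal/mol; here the class's rule comes nearer.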